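To the forecaster the two structures suggested a ring closure in which everything should happen in one act. The reaction is `C[C:2](=[CH2:1])/[CH:6]=[CH:5]/Cl.NC(=O)[CH:7]=[CH2:4]>>C[C:2]1=[CH:6][C@@H:5](Cl)[C@H:7](C(N)=O)[CH2:4][CH2:1]1`, and partner A is `[CH2:1]=[C:2](C)/[CH:6]=[CH:5]/Cl`, which bears C1, C2, C5 and C6, and partner B is `[CH2:4]=[CH:7]C(N)=O`, which bears C4 and C7. As drawn, the four carbons C1, C2, C6 and C5 of partner A and the two carbons C4 and C7 of partner B end up as the six members of a new ring. C1-C4 forms and C5-C7 forms. C2-C6 rises to a double bond, while C1-C2 drops to a single bond. C6-C5 drops to a single bond, and C4-C7 drops to a single bond as well. C2 bears a methyl group and C5 bears the chlorine atom. C7 bears the primary amide group, whereas C1 and C4 are plain methylene ends.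

The forecaster reasoned that the amide group should pull down the empty orbital of the alkene. It reasoned that the methyl group and the lone pairs of the chlorine atom should push up the filled orbital of the four-carbon partner. The forecaster concluded that the pair would be electronically matched, and it thought that the drawn placement of the substituents would be the one that the orbital coefficients ask for. The barrier was therefore expected to be that of a pair with some help from its substituents. The forecaster expected the two new bonds to be unequal at the saddle point. It argued that the contact of the two unsubstituted ends should be the tighter one, since the methyl group would enlarge the coefficient on one end and the other end would carry the largest coefficient of the alkene. The contact of the two substituted carbons was expected to stay long. The forecaster inferred that a saddle point with both distances still above those of finished bonds would be an early one.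

In the calculation the path has a single stage, and the reacting atoms form a ring of six atoms at an exo saddle point, with the amide carbonyl group s-cis to the C4-C7 double bond. The geometry comes next. The optimised saddle point has C1-C4 measuring 2.09 Å at the transition state. The forecast of 2.12 Å for C1-C4 came out 0.03 Å too long, which counts as a hit. For reference, the finished ring shows C1-C4 measuring 1.53 Å at the product end of the path. The other new contact appears with C5-C7 measuring 2.46 Å at the transition state. On this distance, the forecast of 2.45 Å for C5-C7 came out 0.01 Å too short, which counts as a hit. The same contact ends as C5-C7 measuring 1.56 Å at the product end of the path.

How far has the bonding come at this point? Here the bond orders are of Wiberg's kind, in the IAO basis and the charges are IAO charges, at B3LYP-D3(BJ)/def2-SVP. By this count C1-C4 has made 44% of its change in bond order at the transition state, and C5-C7 has made 26% of its change in bond order. For the pair as a whole, the two forming bonds have made 35% of their change in bond order on average. The bonds of the old framework stand at a bond order of 1.44 for C1-C2, a bond order of 1.54 for C6-C5 and a bond order of 1.48 for C4-C7. The bond in the middle of partner A has a bond order of 1.32 for C2-C6. As to the place of the saddle point along the path, the blind forecast that the transition state would be early holds: the saddle point is early.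

The orbitals and the flow of charge can be read in the same way. Among the frontier orbitals, the gap from the HOMO of partner A to the LUMO of partner B at B3LYP-D3(BJ)/def2-SVP, 5.4 eV, is smaller than the gap from the HOMO of partner B to the LUMO of partner A at B3LYP-D3(BJ)/def2-SVP, 5.9 eV. At the saddle point partner A has given up 0.07 e of charge at the transition state, and partner B has taken up 0.07 e of charge at the transition state.

The energies remain. Throughout, energies are given in electronic energy at ωB97M-V/def2-TZVP//B3LYP-D3(BJ)/def2-SVP in the gas phase, unless something else is named, and a barrier is counted from the separated molecules. The ring closure comes with a reaction energy of -48.4 kcal/mol in electronic energy between the separate, relaxed molecules of the two sides at ωB97M-V/def2-TZVP//B3LYP-D3(BJ)/def2-SVP in the gas phase. A continuum around the molecules has its own effect on the climb: going from the gas phase to the SMD (solvation model based on density) continuum model of toluene at B3LYP-D3(BJ)/def2-SVP, in electronic energy, raises the barrier, counted from the separated molecules, by 1.2 kcal/mol. In the second medium, going from the gas phase to the SMD (solvation model based on density) continuum model of acetonitrile at B3LYP-D3(BJ)/def2-SVP, in electronic energy, raises the barrier, counted from the separated molecules, by 2.2 kcal/mol. The choice of method matters too, and one of the other functionals yields a barrier in electronic energy above the separated molecules at M06-2X/def2-TZVP//B3LYP-D3(BJ)/def2-SVP in the gas phase that comes to 15.3 kcal/mol. The reference method of this account yields a barrier in electronic energy above the separated molecules at ωB97M-V/def2-TZVP//B3LYP-D3(BJ)/def2-SVP in the gas phase that comes to 16.3 kcal/mol. The blind forecast of 19.0 kcal/mol for the barrier in electronic energy above the separated molecules at ωB97M-V/def2-TZVP//B3LYP-D3(BJ)/def2-SVP in the gas phase came out 2.7 kcal/mol too high.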